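`[H]/N=[C:7]1\[C-:6](C)[CH2:2][NH2+:3]1`

One bond has to break, N3-C2, and no new bond forms. In the reactant `[H]/N=[C:7]1\[C-:6](C)[CH2:2][NH2+:3]1` the atoms C7, C6, C2 and N3 make up a four-membered ring as drawn. C6 bears a methyl group and a formal negative charge, N3 is an ammonium nitrogen with a formal positive charge, and C7 carries the exocyclic imine nitrogen. When N3-C2 breaks, the ring opens and both formal charges vanish from the drawing. C6-C2 rises to a double bond with a terminal methylene end at C2, while N3 stays on C7 as a neutral amino group. The product is the open chain `[H]/N=C(/N)C(=C)C`. At the saddle point the reacting atoms form a ring of four atoms.

The saddle point and the minima on both sides of it were optimised at B3LYP-D3(BJ)/def2-SVP in the gas phase. Every other level enters as a single point on those geometries. Two questions are then open. How high is the barrier to this ring opening? By how much does that number differ from one level to another?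

A convention for the energies is needed at this point: what follows is electronic energy at B3LYP-D3(BJ)/def2-SVP in the gas phase wherever nothing else is named, with each barrier counted from the minimum at the reactant end of the path.

The shifts are taken before the barriers themselves. The dispersion term is treated by itself: at B3LYP-D3(BJ)/def2-SVP, in electronic energy, the D3(BJ) dispersion term moves the barrier, counted from the minimum at the reactant end of the path, by 0.1 kcal/mol, which counts as about the same. For the second level in the series, the calculation finds that going from B3LYP-D3(BJ)/def2-SVP to M06-2X/def2-TZVP//B3LYP-D3(BJ)/def2-SVP, in electronic energy in the gas phase, raises the barrier, counted from the minimum at the reactant end of the path, by 3.3 kcal/mol. For the third level, going from B3LYP-D3(BJ)/def2-SVP to ωB97M-V/def2-TZVP//B3LYP-D3(BJ)/def2-SVP, in electronic energy in the gas phase, raises the barrier, counted from the minimum at the reactant end of the path, by 2.2 kcal/mol.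

The barriers themselves come next, in the same order of levels. With the dispersion term left out, the ring opening has a barrier of 13.2 kcal/mol in electronic energy above the minimum at the reactant end of the path at B3LYP/def2-SVP//B3LYP-D3(BJ)/def2-SVP in the gas phase. The single points at the second level give a barrier of 16.3 kcal/mol in electronic energy above the minimum at the reactant end of the path at M06-2X/def2-TZVP//B3LYP-D3(BJ)/def2-SVP in the gas phase. The computed value for the third level is a barrier of 15.3 kcal/mol in electronic energy above the minimum at the reactant end of the path at ωB97M-V/def2-TZVP//B3LYP-D3(BJ)/def2-SVP in the gas phase.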